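In `C1COC(/[CH:8]=[CH:1]/[CH2:7][O:3][C:5]#[N:9])O1>>C1COC([C@@H:8]([N:9]=[C:5]=[O:3])[CH:1]=[CH2:7])O1`, N9-C8 forms. O3-C7 breaks. As drawn, from left to right, this step is a [3,3]-sigmatropic rearrangement of an allylic cyanate or thiocyanate to an isocyanate or isothiocyanate. The reactant `[N:9]#[C:5][O:3][CH2:7]/[CH:1]=[CH:8]/C1OCCO1` is an open chain with a ring at one end and a cyanate group at the other. The ring is a five-membered cyclic acetal, built from two oxygen atoms, two methylene carbons and one acetal carbon, and none of its bonds stands among those that change. The acetal carbon is joined to C8, which bears one hydrogen. The C1-C8 double bond is drawn trans, with the acetal ring on C8 and the methylene carbon C7 on C1. C7 carries two hydrogens and O3, and O3 is joined to C5, the carbon of the cyano group, whose triple bond ends at N9. Read along the chain, the reacting atoms are N9, C5, O3, C7, C1 and C8, and at the saddle point they form a ring of six atoms. Beyond the bond that forms and the bond that breaks, C5-O3 rises to a double bond and C7-C1 rises to a double bond. N9-C5 passes from a triple to a double bond, and C1-C8 drops to a single bond. What is new in `[CH2:7]=[CH:1][C@H:8]([N:9]=[C:5]=[O:3])C1OCCO1` is the isocyanate group, bound through N9 to C8. C8 now bears the acetal ring, a hydrogen, that nitrogen and a vinyl group, and it is drawn with a defined configuration. The geometries come from B3LYP-D3(BJ)/def2-SVP; the barriers, electronic energies in the gas phase, count from the reactant at its lowest located minimum. 14.2 kcal/mol at B3LYP-D3(BJ)/def2-SVP, 19.0 kcal/mol at ωB97M-V/def2-TZVP: this step's barrier moves by +4.8 kcal/mol between the two. Its class, 165 steps computed alike, has a median of +5.1 kcal/mol for that change, with eight of ten from +4.1 kcal/mol to +6.9 kcal/mol: this step lies inside that span. For a next step of this class computed alike: add the class's median to the barrier at B3LYP-D3(BJ)/def2-SVP and allow for 1.8 kcal/mol: so near the sum came to the barrier at ωB97M-V/def2-TZVP in eight of ten or more of these steps. Held against this step: the sum, 19.3 kcal/mol, lies 0.3 kcal/mol from the barrier at ωB97M-V/def2-TZVP, 19.0 kcal/mol: inside the allowance.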